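Every bond stays in place on both sides of this step. The start and the end are drawn alike. I write the molecule once: `C1([N:7]([C@H:4]2[CH2:1][CH2:5][C@H:2]([NH:6]C(=O)OC(C)(C)C)[CH2:3][CH2:8]2)Cc2c1c(ccc2)F)=O`. What happens here is a cyclohexane ring moving out of its chair. I trace the moving part around its loop of carbons, C2-C5-C1-C4-C8-C3, and the loop closes at C3-C2. C2 carries N6, the nitrogen of a carbamate capped by a tert-butyl group. C4 lies across the ring from C2 and carries N7. N7 is the lactam nitrogen of a fused unit, and the benzene ring of that unit bears a fluorine beside the carbon that holds the carbonyl. The remaining ring carbons, C3, C8, C1 and C5, carry hydrogens alone. Both energies and geometries are those of OrbMol v2 (a neural network potential). The drawing leaves the shape open, and I put that as questions. Which way do N6 and N7 point in the chair? What shape does the ring reach? How puckered is it at each point? What does the step cost? I begin with the start of the motion. The chair is the one in which N6 on C2 is equatorial and N7 on C4 is equatorial. From the chair the ring moves to a twist-boat. I keep in mind where these numbers come from. The potential imitates ωB97M-V in def2-TZVPD. The ring's puckering amplitude reads 0.59 Å at the top of the barrier, against 0.58 Å in the chair and 0.78 Å in the twist-boat. Barriers count from the first minimum, as gas-phase electronic energy. Reaching the top costs an 11.7 kcal/mol barrier. The barrier comes from one initial conformer. Now I read the end of the step. The second minimum sits 5.9 kcal/mol above the first. From there the ring faces a return barrier of 5.8 kcal/mol. The other chair lies beyond this step and was left out.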